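How high is the barrier for this step on palladium, the one that turns an alkyl chain on the metal into a bound alkene? Here is the drawing, which I will walk through with you.

`[Pd:6]([Br:4])(<-[P:2](C(C)(C)C)(C(C)(C)C)c1ccccc1-c1ccccc1)[C@H:1](C(=O)OC)[CH2:3]c1cccc(Cl)c1[C@@H]1N(c2ccncc2)C(=O)CS1>>[PdH:6]<-1(<-[CH:3](=[CH:1]1C(=O)OC)c1c([C@H]2SCC(=O)N2c2ccncc2)c(Cl)ccc1)([Br:4])<-[P:2](C(C)(C)C)(C(C)(C)C)c1c(-c2ccccc2)cccc1`

The source of the geometries and energies is OrbMol v2, a neural network potential. Read the drawing from the metal outward. What happens here is the loss of a beta hydrogen from a palladium alkyl to the metal. The ligands of Pd6 at the start include a biphenylyl di-tert-butylphosphine and bromide. The alkyl group sits on Pd6 through C1, which carries a methyl ester and its own hydrogen. C3 is the next carbon along the chain, and it holds H3, a second hydrogen and a benzene ring. That ring has a chlorine atom and, on the carbon between the chlorine and the chain, a five-membered ring of sulfur, nitrogen and three carbons. The five-membered ring has a carbonyl next to its nitrogen, and that nitrogen bears a pyridine ring, attached at the carbon opposite the pyridine nitrogen. All of this aryl part rides along with its bonds untouched from start to end. By the drawing, Pd6-H3 forms, and C3-H3 breaks; C3 joins Pd6 as part of the bound alkene.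

The page leaves some things open. Does H3 touch the metal before it moves? Though it is not drawn, at the start H3 and C3 are already held by Pd6, an agostic contact. Which groups face each other across the metal? At the start C1 stands across Pd6 from P2, at the end the former H3 from Br4; forms with the ligands rearranged were left out. How do the ester and the aryl ring lie on the new alkene? The bound alkene ends with its two groups on opposite sides of the double bond.

Now the shape, with the hydrogen first. C3-H3 passes from 1.18 Å in the starting form to 1.70 Å at the top of the barrier. Pd6-H3 moves from 1.54 Å at the top of the barrier to 1.51 Å in the final form. The carbons of the chain come next. Pd6-C3 is 2.36 Å in the starting form and 2.28 Å at the top of the barrier. Pd6-C1 reads 2.14 Å at the top of the barrier, against 2.02 Å in the starting form and 2.29 Å in the final form. In the starting form C1-C3 is 1.49 Å, at the top of the barrier 1.41 Å, in the final form 1.37 Å. Then come the ligands that stay on the metal. At the top of the barrier Pd6-P2 stands at 2.36 Å; it is 2.42 Å in the starting form and 2.32 Å in the final form. In the starting form Pd6-Br4 is 2.47 Å, at the top of the barrier 2.53 Å, in the final form 2.56 Å.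

OrbMol v2 imitates ωB97M-V/def2-TZVPD; a small network taught at this level on like steps corrected its electronic energies. Here come the energies. The scale is gas-phase electronic energy, from the starting minimum. The step has to clear an activation barrier of 5.6 kcal/mol. The barrier comes from one initial conformer. The step ends 3.2 kcal/mol above its start. In one direction, forward or back, the barrier lies near the method's error. Zero-point energy is left out of the electronic energies, while a hydrogen moves in this step. The remaining steps of the cycle were not calculated.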